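`CC(=O)[CH:9]=[N+:6]=[N-:3].C[C:4](CO)=[CH2:1]`

The bonds that have to be made are C9-C4 and N3-C1, and each of them joins one reactant to the other. No bond breaks outright: C9-N6 drops to a single bond, and C4-C1 drops to a single bond. The whole change is drawn as `CC(=O)[CH:9]=[N+:6]=[N-:3].C[C:4](CO)=[CH2:1]>>CC(=O)[C@@H:9]1[N:6]=[N:3][CH2:1][C@@:4]1(C)CO`.

The diazo compound is `CC(=O)C=[N+]=[N-]`, labelled `CC(=O)[CH:9]=[N+:6]=[N-:3]`. Its reacting chain runs C9, N6, N3, with the formal positive charge on N6 and the formal negative charge on N3. C9 carries one hydrogen and an acetyl group, whose carbonyl carbon is bonded directly to C9. The alkene is `C=C(C)CO`, labelled `C[C:4](CO)=[CH2:1]`. Its double bond runs between C1, a methylene end with two hydrogens, and C4, which bears a methyl group and a hydroxymethyl group. The hydroxyl oxygen stands one carbon away from C4 and takes no part in the bond changes as drawn. At the transition state, the reacting atoms C9, N6, N3, C1 and C4 form a ring of five atoms, and the acetyl carbonyl is s-trans to the reacting C9-N6 double bond.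

The product is `CC(=O)[C@@H]1N=NC[C@@]1(C)CO`, labelled `CC(=O)[C@@H:9]1[N:6]=[N:3][CH2:1][C@@:4]1(C)CO`. It carries no formal charges, and its five-membered ring of three carbons and two nitrogens reads C9, N6, N3, C1, C4 going round. The two nitrogens are drawn with a double bond between them in the reactant and again in the ring. The acetyl group stays on C9, now a ring carbon that keeps its one hydrogen. The methyl group and the hydroxymethyl group both stay on C4, which has four carbon neighbours in the product. C1 is a ring methylene between N3 and C4. The acetyl carbonyl and the hydroxyl group are drawn unchanged from reactant to product, and C9 and C4 are drawn as stereocentres.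

A card of this reaction's class is counted over 55 reactions that we have computed ourselves, each with a path that joins its two ends; each is, as drawn, a 1,3-dipolar cycloaddition of a diazo compound to an alkene; all of them are computed here along the path that bonds the substituted carbon of the alkene to the carbon end of the dipole, pair a diazo compound with a 1,1-disubstituted alkene, and vary in the group on the diazo carbon and in the second group on the carbon that bears a methyl group. A barrier counts from the separated molecules; all energies are electronic, at ωB97M-V/def2-TZVP//B3LYP-D3(BJ)/def2-SVP in the gas phase. From 13.5 kcal/mol to 24.3 kcal/mol run the middle eight tenths of the card's barriers; the median of all is 18.8 kcal/mol. With each member left out in turn, the median of the others misses its barrier by 3.3 kcal/mol on the mean and comes within two kcal/mol for 47% of them. Made without this reaction, the estimate is 18.7 kcal/mol. The barrier from the calculation itself is 19.7 kcal/mol. This barrier lies inside the span in which eight of ten of the card's barriers lie. At 1.0 kcal/mol too low, the estimate's miss is smaller than the card's mean error of 3.3 kcal/mol. At the saddle point, C9-C4 measures 2.23 Å to 2.31 Å in eight of ten of the card's reactions, 2.27 Å by the card's estimate and 2.27 Å in the calculation; N3-C1 measures 2.04 Å to 2.27 Å in eight of ten of the card's reactions, 2.12 Å by the card's estimate and 2.14 Å in the calculation. Judged by how far the bond changes have come, the transition state is early.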